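`C/[CH:7]=[CH:3]/[CH:1]=[CH2:8].Fc1cccc([CH:4]=[O:2])c1`

All four dienes carry one group on C7, a terminus of the chain C7-C3-C1-C8, while the other terminus, C8, is a bare methylene end. That group is a methyl group in `C=C/C=C/C`, a fluoro group in `C=C/C=C/F`, an acetyl group in `C=C/C=C/C(C)=O` and a methylthio group in `C=C/C=C/SC`. The partner is always the aldehyde `[O:2]=[CH:4]c1cccc(F)c1`, whose carbonyl carbon C4 bears a hydrogen and a fluorophenyl ring and whose oxygen O2 bears nothing further. Drawn with labels, the methyl member is `C/[CH:7]=[CH:3]/[CH:1]=[CH2:8].Fc1cccc([CH:4]=[O:2])c1>>C[C@H:7]1[CH:3]=[CH:1][CH2:8][O:2][C@@H:4]1c1cccc(F)c1`. Two bonds form, C7-C4 and C8-O2. The reacting atoms C7, C3, C1, C8, O2 and C4 make a ring of six atoms at the transition state in each member. As drawn, C3-C1 rises to a double bond, C7-C3 drops to a single bond, C1-C8 drops to a single bond and C4-O2 drops to a single bond. The product of the methyl member is `C[C@H:7]1[CH:3]=[CH:1][CH2:8][O:2][C@@H:4]1c1cccc(F)c1`, a six-membered ring that holds O2, with the methyl group on C7 and the fluorophenyl ring on the neighbouring C4. In every member the varied group stands on a reacting atom: C7 itself takes up the new bond to C4, and C8 closes onto O2 at the other end of the chain. By the atom joined to C7, the members fall into two pairs. The methyl and acetyl groups are attached through carbon, the fluoro and methylthio groups through an atom other than carbon. In the acetyl member a second carbonyl group is bonded to C7, and as drawn it takes no part in the bond changes.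

From the structures the forecaster reasoned that the aldehyde would take up electrons from the diene. It reasoned that the barrier would fall as the diene became richer in electrons and rise as the diene became poorer. The forecaster judged that the methylthio group would be the best donor through its sulfur lone pair and would give the lowest barrier. The methyl group was expected to act as a mild donor and to give the next lowest barrier. The forecaster thought that the fluoro group would withdraw on balance and would leave the diene slightly poorer than the methyl group would. The acetyl group should drain the diene and should give the highest barrier of the four.

In what comes next, unless something else is named, barriers are counted from the separated molecules and given in electronic energy, in the gas phase, at ωB97M-V/def2-TZVP//B3LYP-D3(BJ)/def2-SVP. Each member's transition state is the exo one; the endo paths are not compared here. For the four barriers, the blind forecast that the barriers would rise in the order the methylthio member, the methyl member, the fluoro member and the acetyl member does not hold: in rising order of the barrier in electronic energy above the separated molecules at ωB97M-V/def2-TZVP//B3LYP-D3(BJ)/def2-SVP in the gas phase: the acetyl member, 24.1 kcal/mol; the methylthio member, 25.9 kcal/mol; the fluoro member, 27.4 kcal/mol, and the methyl member, 27.6 kcal/mol, about the same. The whole spread comes to a range of 3.5 kcal/mol between the lowest and the highest value of the barrier in electronic energy above the separated molecules at ωB97M-V/def2-TZVP//B3LYP-D3(BJ)/def2-SVP in the gas phase in the series. A second figure for the spread is a range of 3.7 kcal/mol between the lowest and the highest value of the barrier in electronic energy above the separated molecules at B3LYP-D3(BJ)/def2-SVP in the gas phase in the series.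

Attention now moves to the transition states themselves. By bond order is meant the Wiberg bond order in the IAO basis, by charge the IAO charge, at B3LYP-D3(BJ)/def2-SVP. How far have the two new bonds come there? The transition state is central in all four members. On average the two forming bonds stand at 44% of their change in bond order at the transition state of the methyl member, and on average the two forming bonds stand at 44% of their change in bond order at the transition state of the fluoro member. On average the two forming bonds stand at 43% of their change in bond order at the transition state of the acetyl member, and on average the two forming bonds stand at 45% of their change in bond order at the transition state of the methylthio member. How evenly do C7-C4 and C8-O2 change between them? In rising order of the synchronicity at the transition state: the acetyl member, 0.83, and the methylthio member, 0.86, about the same; the methyl member, 0.95, and the fluoro member, 0.96, about the same. Taking the two bonds of the methyl and fluoro members singly, C8-O2 and C7-C4 are about equally far along at the transition state of the methyl member, and at the transition state of the fluoro member, C8-O2 and C7-C4 are about equally far along.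

And the C8-O2 distance at the transition state? In rising order of the length of C8-O2 at the transition state: the methylthio member, 1.83 Å, and the acetyl member, 1.84 Å, about the same; the methyl member, 1.89 Å, and the fluoro member, 1.92 Å, about the same. Among the four members, in every pair that differs in both, the lower barrier in electronic energy above the separated molecules at ωB97M-V/def2-TZVP//B3LYP-D3(BJ)/def2-SVP in the gas phase goes with the shorter C8-O2 distance at the transition state; in one further pair the barrier differs though that distance does not. The charge on C7, the atom that carries the varied group, comes next. In rising order of the charge on C7 at the transition state: the methylthio member, -0.26 e; the acetyl member, -0.23 e; the methyl member, -0.13 e; the fluoro member, 0.14 e. Among the four members, in four of the five pairs that differ in both, the lower barrier in electronic energy above the separated molecules at ωB97M-V/def2-TZVP//B3LYP-D3(BJ)/def2-SVP in the gas phase goes with the more negative charge on C7 at the transition state, in the other one with the more positive. The other end of the new carbon-carbon bond is C4. In rising order of the charge on C4 at the transition state: the fluoro member, 0.13 e, and the methyl member, 0.13 e, and the methylthio member, 0.13 e, about the same; the acetyl member, 0.18 e. The atoms of the other new bond are C8 and O2. The optimised structures show a charge of -0.11 e on C8 at the transition state of the methyl member beside a charge of -0.42 e on O2. Next to these stand a charge of -0.12 e on C8 at the transition state of the fluoro member and a charge of -0.41 e on O2. Then come a charge of -0.09 e on C8 at the transition state of the acetyl member and a charge of -0.39 e on O2, and in turn a charge of -0.10 e on C8 at the transition state of the methylthio member and a charge of -0.41 e on O2.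

Does the reaction energy go along with the barrier here? The calculation arrives at a reaction energy for the methyl member of -23.5 kcal/mol in electronic energy between the separate, relaxed molecules of the two sides at ωB97M-V/def2-TZVP//B3LYP-D3(BJ)/def2-SVP in the gas phase. The fluoro diene and the aldehyde give a reaction energy for the fluoro member of -25.0 kcal/mol in electronic energy between the separate, relaxed molecules of the two sides at ωB97M-V/def2-TZVP//B3LYP-D3(BJ)/def2-SVP in the gas phase. The acetyl diene comes with a reaction energy for the acetyl member of -21.9 kcal/mol in electronic energy between the separate, relaxed molecules of the two sides at ωB97M-V/def2-TZVP//B3LYP-D3(BJ)/def2-SVP in the gas phase. The methylthio diene closes its ring with a reaction energy for the methylthio member of -22.7 kcal/mol in electronic energy between the separate, relaxed molecules of the two sides at ωB97M-V/def2-TZVP//B3LYP-D3(BJ)/def2-SVP in the gas phase. Among the four members, in every pair that differs in both, the lower barrier in electronic energy above the separated molecules at ωB97M-V/def2-TZVP//B3LYP-D3(BJ)/def2-SVP in the gas phase goes with the higher reaction energy between the separate, relaxed molecules of the two sides; in two further pairs the barrier differs though the reaction energy does not.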